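`C=C[C:3]#[N+:5][O-:4].COC[C:2]#[CH:9]>>C=C[c:3]1[n:5][o:4][cH:9][c:2]1COC`

`C=C[C:3]#[N+:5][O-:4].CO[C:2]#[CH:9]>>C=C[c:3]1[n:5][o:4][cH:9][c:2]1OC`

Taken from left to right as drawn, the one reaction is a 1,3-dipolar cycloaddition of a nitrile oxide to an alkyne and so is the other.

The methoxymethyl member and the methoxy member differ in one group, the one on C2: a methoxymethyl group in the methoxymethyl member, a methoxy group in the methoxy member. The left-hand side of each reaction has two molecules. One is the same in both members, a nitrile oxide whose carbon C3 carries a vinyl group and is triply bonded to N5, with N5 formally positive and the terminal oxygen O4 formally negative. The other is a terminal alkyne, with C9 bearing hydrogen and C2 bearing the varied group. The right-hand side of each reaction is one molecule, a five-membered ring of C3, N5, O4, C9 and C2 with no formal charges. Two bonds form, the same in both members: C3-C2 and O4-C9. C3-N5 and C2-C9, triple bonds on the left-hand side, each drops to a double bond in the ring as written in Kekulé form. The varied group stands on C2 on both sides, an atom whose bonds change: the alkyne carbon on the left, the ring carbon between C3 and C9 on the right. In the methoxymethyl member the atom bonded to C2 is a methylene carbon, which carries the oxygen of the group; in the methoxy member the atom bonded to C2 is that oxygen.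

Structures are not part of the comparison: reactants and products are those optimised at B3LYP-D3(BJ)/def2-SVP for both levels; either member's reaction energy is a difference between the separate, relaxed molecules of the two sides: right-hand side less left-hand side; what is compared throughout is the electronic reaction energy in the gas phase; reaction energies are ranked with their signs, the more negative being the lower, and not ranked at 1.0 kcal/mol or less apart. For the reaction energy at B3LYP-D3(BJ)/def2-SVP the calculation returns -82.5 kcal/mol for the methoxymethyl member and -84.5 kcal/mol for the methoxy member; the methoxy member's reaction energy is the lower of the two, by 2.0 kcal/mol. At B3LYP-D3(BJ)/def2-TZVP the methoxymethyl member shows a reaction energy of -75.7 kcal/mol, the methoxy member one of -78.5 kcal/mol; the difference comes to 2.8 kcal/mol, and the lower value belongs to the methoxy member. Run the methoxy member's reaction forwards and the methoxymethyl member's backwards, on paper: the energy of that exchange is the methoxy member's reaction energy less the methoxymethyl member's. From B3LYP-D3(BJ)/def2-SVP to B3LYP-D3(BJ)/def2-TZVP, +6.8 kcal/mol is the shift of the methoxymethyl member's reaction energy and +6.0 kcal/mol that of the methoxy member's; that takes the difference from -2.0 kcal/mol to -2.8 kcal/mol: a change of 0.8 kcal/mol. In this class, where 101 pairs of 82 reactions are counted, by size, reaction energies shift by 6.1 kcal/mol in the median and differences change by 0.4 kcal/mol; eight in ten differences change by no more than 0.8 kcal/mol; ranking is possible at B3LYP-D3(BJ)/def2-SVP for 61 pairs: at B3LYP-D3(BJ)/def2-TZVP the ranking comes out the same in 54, opposite in none, too close to call in 7; that count includes this pair. For one more pair from the class, the difference at B3LYP-D3(BJ)/def2-TZVP can be put equal to the one at B3LYP-D3(BJ)/def2-SVP, a rule that is off by 0.8 kcal/mol or less eight times out of ten; the ranking is kept in 54 of 61 ranked pairs; the 0.4 kcal/mol of a difference compares with 6.1 kcal/mol for a reaction energy on its own: at least double; the accuracy of either level is not what these counts test. Held against that rule, this pair's difference changes by 0.8 kcal/mol, within the rule's 0.8 kcal/mol; at B3LYP-D3(BJ)/def2-SVP as at B3LYP-D3(BJ)/def2-TZVP, the lower reaction energy belongs to the methoxy member.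

How often such an estimate holds was counted on some computed cases of the class; for further cases it may hold less often.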